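Which bonds have to be made and broken in `C[N:4]([C:6](=O)[OH:7])[CH:8](C)C>>C[CH:8](C)[OH:7].C[N:4]=[C:6]=O`, and how far does the barrier of this step differ between two kinds of calculation?

One bond has to be made, C8-O7, and two have to be broken, C8-N4 and C6-O7, while N4-C6 rises to a double bond in the same step. Steps of two public data sets, computed anew, with the same pattern of forming, breaking and order-changing bonds between the same elements make up its class.

Let us go through what sits at each of these atoms. All the bonds in play join two of the four atoms N4, C6, O7 and C8, and those four are the reacting atoms. The reactant `C[N:4]([C:6](=O)[OH:7])[CH:8](C)C` is a carbamic acid, neutral and open-chain as drawn, with no formal charge on any atom. C6 is the acid carbon: it bears a doubly bonded oxygen, the hydroxyl oxygen O7 and the nitrogen N4. O7 carries one hydrogen, and that hydrogen stays on O7 in this step. N4 carries no hydrogen; its three bonds go to a methyl group, to C6 and to C8. C8 is the central carbon of an isopropyl group, so it bears two methyl groups and one hydrogen besides its bond to N4.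

At the saddle point the reacting atoms form a ring of four atoms, N4, C6, O7 and C8.

One molecule gives two. The new bond from C8 to O7 makes isopropyl alcohol `C[CH:8](C)[OH:7]`, in which C8 bears the hydroxyl oxygen in place of the nitrogen. The new double bond makes methyl isocyanate `C[N:4]=[C:6]=O`, in which C6 is doubly bonded to N4 and to its oxygen, and N4 keeps its methyl group.

Both barriers are electronic energies in the gas phase, counted from the minimum at the reactant end of the path, on geometries from B3LYP-D3(BJ)/def2-SVP. The barrier of this step: 92.5 kcal/mol at M06-2X/def2-TZVP; 89.3 kcal/mol at ωB97M-V/def2-TZVP; the move, -3.2 kcal/mol. For that change the class's median is -3.2 kcal/mol over 143 steps computed alike; eight of ten lie between -3.8 kcal/mol and -2.0 kcal/mol; this step lies inside that span. What to allow for on a next step of this class computed alike: 1.2 kcal/mol around the barrier at M06-2X/def2-TZVP with the class's median added, as in eight of ten or more of these steps. On this step itself 92.5 kcal/mol with the median added gives 89.3 kcal/mol, 0.0 kcal/mol from the 89.3 kcal/mol at ωB97M-V/def2-TZVP: within that allowance; taken as it is, the barrier at M06-2X/def2-TZVP misses that at ωB97M-V/def2-TZVP by 3.2 kcal/mol; this step is one of the 143 steps counted.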